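`CO[C:1]([O:6][CH2:5][CH:2]=[CH2:9])=[CH2:3]>>CO[C:1](=[O:6])[CH2:3][CH2:9][CH:2]=[CH2:5]`

`[CH2:9]=[CH:2][CH2:5][O:6][CH:1]=[CH2:3]>>[CH2:9]([CH:2]=[CH2:5])[CH2:3][CH:1]=[O:6]`

The two reactions shown share their class: either one, taken from left to right as drawn, is a Claisen-type [3,3]-sigmatropic rearrangement of an allyl vinyl or allyl aryl ether, sulfide or amine.

A single change separates the two structures: C1 carries a methoxy group in the methoxy member and a hydrogen atom in the hydrogen member. On each left-hand side stands an open chain in which O6 links C1 to C5; C1 is double-bonded to C3, and C5 is joined to C2, itself double-bonded to C9. Each right-hand side holds a carbonyl group, C1 to O6, at one end of a chain and a double bond, C2 to C5, at the other: a methyl ester in the methoxy member, an aldehyde in the hydrogen member. In both reactions C3-C9 forms and O6-C5 breaks, C1-O6 and C5-C2 each rise to a double bond, and C3-C1 and C2-C9 each drop to a single bond. On both sides the changed group stands on C1, an atom whose bonds change, next to O6 and C3.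

Reactants and products keep their gas-phase structures, and the solvent model is applied to these in a single-point calculation; one definition serves both members: right-hand side less left-hand side, taken between the reactant and the product, each at its lowest located minimum; neither the kind of energy nor the level changes: each number is an electronic reaction energy at B3LYP-D3(BJ)/def2-SVP; lower means further towards the negative; at 1.0 kcal/mol or less apart, two reaction energies are too close to call. The methoxy member's reaction energy in the gas phase amounts to -36.5 kcal/mol, the hydrogen member's to -17.0 kcal/mol; the methoxy member's reaction energy is the lower of the two, by 19.5 kcal/mol. In a conductor-like polarizable continuum model of toluene the methoxy member shows a reaction energy of -36.9 kcal/mol, the hydrogen member one of -17.9 kcal/mol, so that the methoxy member lies 19.0 kcal/mol lower. The difference, the hydrogen member's reaction energy less the methoxy member's, is itself a reaction energy: that of a formal exchange, the hydrogen member's reaction run forwards and the methoxy member's run backwards. Between the gas phase and the conductor-like model of toluene the shifts in reaction energy are -0.4 kcal/mol for the methoxy member, -0.9 kcal/mol for the hydrogen member: the difference goes from +19.5 kcal/mol to +19.0 kcal/mol, a change of 0.5 kcal/mol. From 1,515 reactions of this class 1,477 pairs were formed and counted: the median shift of a reaction energy is 0.6 kcal/mol in size, the median change of a difference 0.3 kcal/mol; eight in ten differences change by 0.6 kcal/mol or less; for the 1,083 pairs that can be ranked in the gas phase, the ranking in the conductor-like model of toluene is the same in 1,015, reversed in none and too close to call in 68; this pair was itself counted. In the case of one more pair from this class, the difference in the gas phase is kept as the estimate in the conductor-like model of toluene, with 0.6 kcal/mol either way covering eight cases out of ten; the lower member stays the lower in 1,015 of 1,083 pairs that can be ranked; single reaction energies are shifted at least twice as much, 0.6 kcal/mol against 0.3 kcal/mol in the median; the counts compare one setting with the other and give no verdict on the continuum model. In this pair the difference changes by 0.5 kcal/mol, within the rule's 0.6 kcal/mol; in the gas phase as in the conductor-like model of toluene, the lower reaction energy belongs to the methoxy member.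

How often such an estimate holds was counted on some computed cases of the class; for further cases it may hold less often.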